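`COc1ccc(C[CH2:7][C:8](=O)[CH:9]=[N+:4]=[N-:3])cc1`

Start with what you can read off the drawing. C8 is a carbonyl carbon, flanked by the methylene C7 on one side and by C9 on the other. C9 carries one hydrogen and the diazo group, N4 and N3. Beyond C7 the chain runs through one more methylene to a para-methoxyphenyl ring. Here is the step as drawn: `COc1ccc(C[CH2:7][C:8](=O)[CH:9]=[N+:4]=[N-:3])cc1>>COc1ccc(C[CH2:7][CH:9]=[C:8]=O)cc1.[N:4]#[N:3]`.

What changes? C7-C9 forms, C7-C8 breaks and C9-N4 breaks, so C7 moves from C8 to C9, and N4 and N3 leave as dinitrogen. In the product C8 stands between its oxygen and C9, with a double bond to each. As drawn, from left to right, this step is a Wolff rearrangement.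

How high should the climb be? The forecaster reasoned that the cost of stretching C9-N4 would set the barrier. It expected the developing C7-C9 interaction and the forming nitrogen-nitrogen triple bond to repay part of that cost. And where should the step end? The forecaster reasoned that very stable dinitrogen and a cumulated ketene would replace a high-energy diazo compound. It expected conjugation in the diazoketone to offset only part of that gain. The forecaster expected a clearly downhill step.

Now for the numbers. Barriers are counted from the reactant at its lowest located minimum; unless something else is named they are given in electronic energy, in the gas phase, at ωB97M-V/def2-TZVP//B3LYP-D3(BJ)/def2-SVP. The calculation arrives at a barrier of 34.2 kcal/mol in electronic energy above the reactant at its lowest located minimum at ωB97M-V/def2-TZVP//B3LYP-D3(BJ)/def2-SVP in the gas phase. The blind forecast of 30.0 kcal/mol for the barrier in electronic energy above the reactant at its lowest located minimum at ωB97M-V/def2-TZVP//B3LYP-D3(BJ)/def2-SVP in the gas phase lies 4.2 kcal/mol under the calculated value.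

But which kind of energy do you mean when you say "the barrier"? Walk through the kinds, starting from that electronic value. The first rung brings a barrier of 30.4 kcal/mol in electronic energy with zero-point energy above the reactant at its lowest located minimum at ωB97M-V/def2-TZVP//B3LYP-D3(BJ)/def2-SVP in the gas phase. Next on the ladder stands a barrier of 31.2 kcal/mol in enthalpy above the reactant at its lowest located minimum at ωB97M-V/def2-TZVP//B3LYP-D3(BJ)/def2-SVP in the gas phase. The free energy of activation is the difference in Gibbs free energy between the saddle point and the reactant, the quantity that enters the rate constant of the step. Its harmonic form gives a barrier of 29.0 kcal/mol in free energy (harmonic, 1 atm) above the reactant at its lowest located minimum at ωB97M-V/def2-TZVP//B3LYP-D3(BJ)/def2-SVP in the gas phase. Then comes a barrier of 29.6 kcal/mol in free energy (low modes after Grimme, 1 atm) above the reactant at its lowest located minimum at ωB97M-V/def2-TZVP//B3LYP-D3(BJ)/def2-SVP in the gas phase. What about the standard state? Change it and you read a barrier of 29.0 kcal/mol in free energy (harmonic, 1 M) above the reactant at its lowest located minimum at ωB97M-V/def2-TZVP//B3LYP-D3(BJ)/def2-SVP in the gas phase and a barrier of 29.6 kcal/mol in free energy (low modes after Grimme, 1 M) above the reactant at its lowest located minimum at ωB97M-V/def2-TZVP//B3LYP-D3(BJ)/def2-SVP in the gas phase.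

From where do you count? The minimum at the reactant end of the path is a starting point of its own. Counted from there, the step has a barrier of 34.2 kcal/mol in electronic energy above the minimum at the reactant end of the path at ωB97M-V/def2-TZVP//B3LYP-D3(BJ)/def2-SVP in the gas phase.

Where does the step lead? The step has a reaction energy in electronic energy between the separate, relaxed molecules of the two sides at ωB97M-V/def2-TZVP//B3LYP-D3(BJ)/def2-SVP in the gas phase that comes to -32.0 kcal/mol. The blind forecast of -28.0 kcal/mol for the reaction energy in electronic energy between the separate, relaxed molecules of the two sides at ωB97M-V/def2-TZVP//B3LYP-D3(BJ)/def2-SVP in the gas phase lies 4.0 kcal/mol over the calculated value. The path has a reaction energy in electronic energy between the minima at the two ends of the path at ωB97M-V/def2-TZVP//B3LYP-D3(BJ)/def2-SVP in the gas phase that comes to -33.9 kcal/mol. It also has a reaction energy in electronic energy between the minima at the two ends of the path at B3LYP-D3(BJ)/def2-SVP in the gas phase that comes to -24.3 kcal/mol.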